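`COC[CH:5]=[CH2:7].Fc1cc(F)cc([C:6](=[O:3])[O:9][OH:4])c1>>COC[C@H:5]1[CH2:7][O:4]1.Fc1cc(F)cc([C:6]([OH:3])=[O:9])c1`

`FC(F)(F)C(F)(F)[CH:5]=[CH2:7].Fc1cc(F)cc([C:6](=[O:3])[O:9][OH:4])c1>>FC(F)(F)C(F)(F)[C@@H:5]1[CH2:7][O:4]1.Fc1cc(F)cc([C:6]([OH:3])=[O:9])c1`

The two reactions drawn here belong to one class: read from left to right, each is an epoxidation of an alkene by a peracid (the Prilezhaev reaction).

The single change between the two structures is the group on C5, an atom that takes a new bond to oxygen: the methoxymethyl member has a methoxymethyl group there, the pentafluoroethyl member a pentafluoroethyl group. In the methoxymethyl member, C5 is joined to a methylene carbon that leads through an ether oxygen to a methyl group. In the pentafluoroethyl member, C5 is joined to a carbon with two fluorines, and that carbon carries a trifluoromethyl group. The rest of the alkene is the same in both: C5 is double-bonded to C7, and C7 is a bare methylene end. The oxidant is also the same in both, a peracid on a benzene ring with two fluorines, each meta to the ring carbon bearing C6. C6 carries O3 as a carbonyl oxygen and O9 as a single-bonded oxygen; O9 is bonded to O4, and O4 carries H4.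

The oxygen that passes to the alkene is O4. C7-O4 and C5-O4 form, O4-O9 and O4-H4 break, and H4-O3 forms. C7-C5 drops to a single bond, C6-O3 drops to a single bond, and O9-C6 rises to a double bond. The products are an epoxide, with O4 bridging C5 and C7 and the changed group on C5, and the difluorobenzoic acid, with O9 as its carbonyl oxygen and the former H4 on O3.

The zero of both barriers is the separated molecules; at 1.0 kcal/mol or less a gap counts as too close to call; the kind of energy and the medium stay the same throughout: electronic energy, in the gas phase; no structure is optimised anew for either level: the geometries are those of B3LYP-D3(BJ)/def2-SVP.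

For the methoxymethyl member the barrier at B3LYP-D3(BJ)/def2-SVP is 8.8 kcal/mol, for the pentafluoroethyl member it is 16.1 kcal/mol: the two lie 7.3 kcal/mol apart, and the methoxymethyl member has the lower barrier.

The barriers at ωB97M-V/def2-TZVP are 20.0 kcal/mol for the methoxymethyl member and 28.1 kcal/mol for the pentafluoroethyl member; between the two lies a gap of 8.1 kcal/mol, the methoxymethyl member being the lower.

The change from B3LYP-D3(BJ)/def2-SVP to ωB97M-V/def2-TZVP moves the methoxymethyl member's barrier by +11.2 kcal/mol and the pentafluoroethyl member's by +12.0 kcal/mol; with its sign, as the pentafluoroethyl member's barrier less the methoxymethyl member's, the gap reads +7.3 kcal/mol and then +8.1 kcal/mol: a move of 0.8 kcal/mol.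

With 474 pairs of 397 reactions of this class counted, the same change of level moves a barrier by 11.5 kcal/mol in the median and a pair's gap by 0.7 kcal/mol, sizes without sign; eight of ten gaps move by 1.3 kcal/mol or less; taken over the 354 pairs whose gap is called at B3LYP-D3(BJ)/def2-SVP: the same order at ωB97M-V/def2-TZVP in 334, the other order in 2, too close to call in 18; this pair is among those counted.

When a further pair of the class is taken up, the gap at ωB97M-V/def2-TZVP is usually found within 1.3 kcal/mol of the gap at B3LYP-D3(BJ)/def2-SVP; the barriers themselves move at least twice as far: 11.5 kcal/mol in the median against 0.7 kcal/mol; these numbers are on the change of level alone, not on how true either level is.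

Worked on this pair: a move of 0.8 kcal/mol, within the allowance of 1.3 kcal/mol; and the order stands: the lower barrier is the methoxymethyl member's at B3LYP-D3(BJ)/def2-SVP and at ωB97M-V/def2-TZVP.

How often such an estimate holds was counted on some computed cases of the class; for further cases it may hold less often.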